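`COc1ccc([C:9]2=[CH:3][CH2:6][C:4](=[O:5])[C@@H:2]2C)cc1`

Trust the drawing first, and nothing beyond it. What sits on the reacting atoms? C4 is a carbonyl carbon, double-bonded to O5 and flanked by C2 and C6. C2 carries a methyl group and one hydrogen. C6 is a plain methylene. C3 carries a single hydrogen and is double-bonded to C9, and C9, the neighbour of C2, bears a para-methoxyphenyl ring. The reactant is a five-membered cyclic ketone.

The step as drawn is `COc1ccc([C:9]2=[CH:3][CH2:6][C:4](=[O:5])[C@@H:2]2C)cc1>>COc1ccc(/[C:9]([CH:3]=[CH2:6])=[CH:2]\C)cc1.[C-:4]#[O+:5]`. As drawn, from left to right, this step is a cheletropic loss of carbon monoxide from a cyclic ketone to a diene. Two bonds break, C6-C4 and C2-C4, and C4 leaves with O5 as `[C-]#[O+]`. The other fragment is the diene `[CH2:6]=[CH:3]/[C:9](=[CH:2]/C)c1ccc(OC)cc1`. In that drawn diene, C6-C3 and C9-C2 are double bonds and C3-C9 is a single bond.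

What may be claimed from this much? One would expect a thermally allowed extrusion in one stage, with a single transition state and no intermediate. The forecaster reasoned that the methyl group would make C2-C4 the weaker bond of the two. It expected C2-C4 to lengthen first, with C6-C4 lagging. The forecaster judged that the transition state would sit midway along the path because bond breaking would dominate. The forecaster reasoned that stretching two sigma bonds would carry an intrinsic cost and that conjugation of the aryl group with the emerging diene would pay part of it back.

Claims are cheap, so on to the path. The level is B3LYP-D3(BJ)/def2-SVP in the gas phase and the energies are given in electronic energy, unless something else is named; a barrier is counted from the minimum at the reactant end of the path. Charges are IAO charges and bond orders are Wiberg bond orders in the IAO basis.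

Look at C4: where do its two ring bonds stand? At 2% of the stretch of the path in which the bonds change the electronic energy at B3LYP-D3(BJ)/def2-SVP in the gas phase is 20.5 kcal/mol above the minimum at the reactant end of the path, with C6-C4 at 1.59 Å (bond order 0.91), C2-C4 at 1.61 Å (0.89).

Where does the transition state lie? The transition state lies at 52% of the stretch of the path in which the bonds change. The blind forecast that the transition state would be central holds: judged by how far the bond changes have come, the transition state is central.

And how high is that saddle point? The calculation gives a barrier in electronic energy above the minimum at the reactant end of the path at B3LYP-D3(BJ)/def2-SVP in the gas phase that comes to 53.7 kcal/mol. Beside it stands a barrier in electronic energy above the minimum at the reactant end of the path at ωB97M-V/def2-TZVP//B3LYP-D3(BJ)/def2-SVP in the gas phase that comes to 55.8 kcal/mol. The blind forecast of 44.0 kcal/mol for the barrier in electronic energy above the minimum at the reactant end of the path at B3LYP-D3(BJ)/def2-SVP in the gas phase lies 9.7 kcal/mol under the calculated value.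

How many stages does the path have? The blind forecast that the path would run in one stage holds: the path runs in one stage.

Do C6-C4 and C2-C4 change together or one after the other? The forecast that C2-C4 would change before C6-C4 along the path does not hold: along the path C6-C4 and C2-C4 change together. C6-C4 is half changed at 46% of the stretch of the path in which the bonds change, and C2-C4 is half changed at 47% of that stretch.

Beyond the saddle point, what is left of the two bonds to C4? At 74% of the stretch of the path in which the bonds change the electronic energy at B3LYP-D3(BJ)/def2-SVP in the gas phase is 47.2 kcal/mol above the minimum at the reactant end of the path, with C6-C4 at 2.41 Å (bond order 0.14), C2-C4 at 2.34 Å (0.16). At 74% of that stretch the path is not yet at its end: the energy there lies 17.5 kcal/mol above the minimum at the product end of the path. The step carries a reaction energy of 29.7 kcal/mol in electronic energy between the minima at the two ends of the path at B3LYP-D3(BJ)/def2-SVP in the gas phase.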